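Can you walk me through this step from one end to the other: `[H]/N=[C:2](\[NH:5][C:6](=C)N)[N:7](C)C>>[H]/N=[C:2](\[NH-:5])[N+:7](C)(C)[C:6](=C)N`?

Gladly. We begin at the reactant end of the path, with `[H]/N=[C:2](\[NH:5][C:6](=C)N)[N:7](C)C`, and we read the molecule outward from C2. This carbon is bound to three nitrogens. One of them carries a hydrogen and is joined to C2 by a double bond. The second is N5, which carries a hydrogen of its own and links C2 to C6. The third is N7, which carries two methyl groups and has three bonds, all to carbon. C6 in turn holds a methylene end through a double bond and an amino group through a single bond. No atom in this drawing bears a plus or a minus sign.

Now the other side of the arrow, `[H]/N=[C:2](\[NH-:5])[N+:7](C)(C)[C:6](=C)N`. C6 has kept its methylene end and its amino group, and it is now bound to N7. That nitrogen has four bonds to carbon and is drawn with a plus sign. N5 keeps its hydrogen and its link to C2 and is drawn with a minus sign. Set the two drawings side by side and the task is plain: N7-C6 forms and N5-C6 breaks. At the transition state the reacting atoms form a ring of four atoms: C2, N5, C6 and N7.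

Three things stay open. How high does the path climb on the way from one drawing to the other? Where along the path does the transition state lie? And do the two bonds at C6 change together or one after the other?

We need two conventions for the walk. Energies are given in electronic energy at B3LYP-D3(BJ)/def2-SVP in the gas phase, unless something else is named, and a barrier is counted from the minimum at the reactant end of the path, and by bond order is meant the Wiberg bond order in the IAO basis, by charge the IAO charge.

Now look at C6 and its distances to N7 and N5. At 2% of the stretch of the path in which the bonds change the electronic energy at B3LYP-D3(BJ)/def2-SVP in the gas phase is 20.6 kcal/mol above the minimum at the reactant end of the path, with N7-C6 at 2.41 Å (bond order 0.03), N5-C6 at 1.44 Å (0.99).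

Next, look for the top of the climb. The transition state comes at 63% of the stretch of the path in which the bonds change, and judged by how far the bond changes have come, the transition state is central. In the calculation, the climb to this transition state comes out as a barrier of 62.9 kcal/mol in electronic energy above the minimum at the reactant end of the path at B3LYP-D3(BJ)/def2-SVP in the gas phase, and beside it stands a barrier of 60.6 kcal/mol in electronic energy above the minimum at the reactant end of the path at ωB97M-V/def2-TZVP//B3LYP-D3(BJ)/def2-SVP in the gas phase.

What, then, of the two bonds at C6: together or one after the other? Along the path the bonds change in one stage. N7-C6 reaches half of its change at 54% of the stretch of the path in which the bonds change, and N5-C6 reaches half of its change at 62% of that stretch.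

Now go to the other side of the transition state, and look again at C6 and its distances to N7 and N5. At 97% of the stretch of the path in which the bonds change the electronic energy at B3LYP-D3(BJ)/def2-SVP in the gas phase is 45.7 kcal/mol above the minimum at the reactant end of the path, with N7-C6 at 1.54 Å (bond order 0.88), N5-C6 at 2.24 Å (0.08). The point at 97% of that stretch is not the path's end: its energy stands 10.7 kcal/mol above the minimum at the product end of the path. The calculation gives a 35.0 kcal/mol reaction energy in electronic energy between the minima at the two ends of the path at B3LYP-D3(BJ)/def2-SVP in the gas phase.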